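`O=[N+]([O-])c1ccc([C:3](=[O:9])/[CH:2]=[CH:1]\[O:4][SiH3:8])cc1`

One bond has to be made and one broken: O9-Si8 forms and O4-Si8 breaks. The silyl group, with Si8 and its three hydrogens, moves from one oxygen to the other. The reaction as drawn is `O=[N+]([O-])c1ccc([C:3](=[O:9])/[CH:2]=[CH:1]\[O:4][SiH3:8])cc1>>O=[N+]([O-])c1ccc(/[C:3]([O:9][SiH3:8])=[CH:2]/[CH:1]=[O:4])cc1`.

As drawn, from left to right, this step is a 1,5-shift of a silyl group between the two oxygens of a silyl enol ether of a 1,3-dicarbonyl compound.

Read the left side along the chain. O4 holds Si8 and is joined to C1, C1 is double-bonded to C2, C2 is joined to C3, and C3 carries O9 as a carbonyl oxygen. C3 also bears the benzene ring, whose nitro group stands at the ring position opposite C3. On the right side, O9 holds Si8 and is singly bonded to C3, C3 is double-bonded to C2, C2 is joined to C1, and C1 carries O4 as the oxygen of an aldehyde group. Between the two sides, C3-C2 and C1-O4 each rise to a double bond, and O9-C3 and C2-C1 each drop to a single bond. Counting along the chain from O4 through C1, C2 and C3 to O9 gives five atoms, and Si8 leaves the one end for the other. On the left, C3 and O4 stand on the same side of the double bond between C2 and C1. On the right, O9 and C1 stand on the same side of the double bond between C3 and C2.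

Barriers are counted from the minimum at the reactant end of the path; unless something else is named they are given in electronic energy, in the gas phase, at B3LYP-D3(BJ)/def2-SVP. Bond orders are Wiberg bond orders in the IAO basis and charges are IAO charges. Watch Si8 with O9 and O4: 1% into the stretch of the path in which the bonds change, the electronic energy at B3LYP-D3(BJ)/def2-SVP in the gas phase stands at 0.4 kcal/mol above the minimum at the reactant end of the path; O9-Si8 is 2.39 Å long (bond order 0.15), O4-Si8 is 1.74 Å long (0.68).

The next matter is the saddle point of the path. Where on the stretch does the transition state lie? The transition state comes at 58% of the stretch of the path in which the bonds change.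

By the bond orders of O9-Si8 and O4-Si8, where does the transition state stand? The two forming and breaking bonds have made 50% of their change in bond order at the transition state, on average: by that measure (under 40% early, over 60% late) it is central; where it lies on the way, in per cent of the stretch, is another measure.

How high is this saddle point? The climb comes out as a barrier in electronic energy above the minimum at the reactant end of the path at B3LYP-D3(BJ)/def2-SVP in the gas phase that comes to 5.9 kcal/mol. Beside it stands a barrier in electronic energy above the minimum at the reactant end of the path at ωB97M-V/def2-TZVP//B3LYP-D3(BJ)/def2-SVP in the gas phase that comes to 6.1 kcal/mol. The path has a single stage.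

Turn again to Si8, O9 and O4: 75% into the stretch of the path in which the bonds change, the electronic energy at B3LYP-D3(BJ)/def2-SVP in the gas phase stands at 3.6 kcal/mol above the minimum at the reactant end of the path; O9-Si8 is 1.82 Å long (bond order 0.58), O4-Si8 is 2.02 Å long (0.34). At 75% of that stretch the path is not yet at its end: the energy there lies 2.8 kcal/mol above the minimum at the product end of the path. The calculation gives a reaction energy in electronic energy between the minima at the two ends of the path at B3LYP-D3(BJ)/def2-SVP in the gas phase that comes to 0.8 kcal/mol.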